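`C[C:3]#[N+:6][CH2-:8].CN(C)C(=O)[C:5]#[N:9]`

Start with what sits on the reacting atoms: a methyl group on C3, two hydrogens on C8, and a dimethylamide group on C5, attached through its carbonyl carbon. N9 is the nitrogen end of the cyano group. The whole step as drawn is `C[C:3]#[N+:6][CH2-:8].CN(C)C(=O)[C:5]#[N:9]>>CN(C)C(=O)[C:5]1=[N:9][CH2:8][N:6]=[C:3]1C`.

As drawn, from left to right, this step is a 1,3-dipolar cycloaddition of a nitrile ylide to a cyano group.

The left side holds two molecules. One, `[CH2-:8][N+:6]#[C:3]C`, is a chain of three reacting atoms, C3, N6 and C8, with a formal positive charge on N6 and a formal negative charge on C8. The other, `CN(C)C(=O)[C:5]#[N:9]`, is an amide whose carbonyl carbon bears the cyano group C5-N9. The right side holds one neutral molecule, `C[C:3]1=[N:6][CH2:8][N:9]=[C:5]1C(=O)N(C)C`, with a five-membered ring made of C3, C5, N9, C8 and N6. Two bonds are new there: C3-C5 joins the carbon bearing the methyl group to the carbon bearing the amide, and C8-N9 joins the methylene end to the cyano nitrogen. No drawn bond breaks outright. The C5-N9 triple bond of the left side is drawn as a double bond in the ring, and the carbon-nitrogen triple bond at C3 is also drawn as a double bond. The formal charges on N6 and C8 are gone from the drawing. C8 is the one ring atom with no double bond.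

In this class two molecules become one; a reaction energy here is the product side's energy less the reactant side's, taken between the separate, relaxed molecules of the two sides; a single level serves throughout, B3LYP-D3(BJ)/def2-SVP in the gas phase, for geometries and harmonic frequencies too. The correction of this step is +5.4 kcal/mol: its reaction energy is -66.3 kcal/mol in electronic energy and -60.9 kcal/mol with zero-point energy. Every vibration keeps some energy even at absolute zero, its zero-point energy, and the correction is the change of that energy; one molecule made from two has more vibrations than the two had together. Class aside, over 30,156 computed steps in which two molecules become one, none larger than 28 non-hydrogen atoms, the middle one of the corrections is +4.5 kcal/mol; four in five stay between +3.4 kcal/mol and +5.6 kcal/mol; where no class is known, the rule by the count of molecules serves: add 4.5 kcal/mol to the electronic reaction energy and keep a margin of 1.1 kcal/mol. That count is mostly of cycloadditions, though, and a whole class of any kind can lie outside its margin. Taken by itself, this class has 54 counted steps with a median correction of +5.3 kcal/mol, and +5.0 kcal/mol to +5.9 kcal/mol holds four in five; this step lies inside that range. With the class known, add 5.3 kcal/mol to a further step's electronic reaction energy to get the one with zero-point energy, with a margin of 0.6 kcal/mol, and at least four in five of the counted corrections lie that near the median; what the margin covers is the correction's spread, not the error of a reaction energy. Here the rule by the count of molecules yields -61.8 kcal/mol and the calculation -60.9 kcal/mol: a gap of 0.9 kcal/mol, inside that rule's margin of 1.1 kcal/mol. The class's rule yields -66.3 kcal/mol plus 5.3 kcal/mol, that is -61.0 kcal/mol, and leaves 0.1 kcal/mol to the computed -60.9 kcal/mol: inside the class's margin of 0.6 kcal/mol; here the class's rule comes nearer.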